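`Cc1c[o+][c-:8][n:1]1[CH:6]=O`

A formyl group sits on the ring nitrogen N1, and the ring carbon C8 stands directly next to it, in the reaction `Cc1c[o+][c-:8][n:1]1[CH:6]=O>>Cc1co[c:8]([CH:6]=O)[n:1]1`. The steps classed with this one are steps that start from one molecule, taken from a public data set and computed anew; they share one pattern of bonds with it: a carbon-carbon bond forms and a carbon-nitrogen bond breaks. In the steps of one class the same bonds change and the same ones share an atom; the members have at most 10 non-hydrogen atoms. The reactant `Cc1c[o+][c-:8][n:1]1[CH:6]=O` is built on a five-membered ring of one oxygen, one nitrogen and three carbons. From N1 the ring runs through C8, the ring oxygen, a carbon bearing one hydrogen and a carbon bearing a methyl group, which closes back onto N1. C8 lies between N1 and the ring oxygen and bears no hydrogen. It carries the formal negative charge, and the ring oxygen carries the formal positive charge. N1 has three neighbours: C8, the methyl-bearing ring carbon and the formyl carbon C6. C6 bears one hydrogen and a doubly bonded oxygen, and its third bond goes to N1. Two bonds change, and both end at C6: C6-N1 breaks and C8-C6 forms. N1 and C8 are bonded to each other, so the formyl group passes across one ring bond. The product `Cc1co[c:8]([CH:6]=O)[n:1]1` is a neutral oxazole with the new bond C8-C6: C8 now bears the formyl group, N1 bears no substituent, and the formal charges are gone. Gas phase, electronic energies, barriers from the minimum at the reactant end of the path; the geometries come from B3LYP-D3(BJ)/def2-SVP. This step's barrier reads 34.0 kcal/mol at B3LYP/def2-SVP and 34.8 kcal/mol at B3LYP-D3(BJ)/def2-SVP, a move by +0.8 kcal/mol. Eight of ten of the 155 steps of its class computed alike show a move between -0.3 kcal/mol and +0.8 kcal/mol, with a median of +0.3 kcal/mol: this step lies at the upper edge of that span. A small median move, +0.3 kcal/mol: the allowance is what to mind; what carries over to a next step computed alike is the barrier at B3LYP/def2-SVP plus the class's median, with an allowance of 0.6 kcal/mol, as an estimate of the barrier at B3LYP-D3(BJ)/def2-SVP: the sum lay that near in eight of ten or more of the steps counted. Left as it stands, this step's 34.0 kcal/mol at B3LYP/def2-SVP lies 0.8 kcal/mol from its barrier at B3LYP-D3(BJ)/def2-SVP; the class's median added gives a sum of 34.3 kcal/mol, 0.5 kcal/mol away: within the allowance. The 155 steps counted include this step.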